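On the board we have `Cc1c(c(O)c(c([CH:1]=[O:2])c1COCc1ccccc1)O)C.[C:9]1([N:5]2CCC[C@H]2C(=O)[OH:8])CCCC[CH:10]=1>>C1/[N+:5](=[C:9]2/CCCC[C@H:10]2[C@@H:1]([OH:2])c2c(COCc3ccccc3)c(c(C)c(c2O)O)C)[C@@H](CC1)C(=O)[O-:8]`.

The forecaster pictured a single concerted ring that links C10, the aldehyde and the acid. The forecaster reasoned that N5 pushes electron density through C9 into C10 and that the carboxylate left behind would stabilise the iminium charge. The forecaster argued that separating charge in the gas phase without the proton delivery would be very costly, so the transfer should be tightly coupled to carbon-carbon bond formation.

Then the forecaster turned to the height of the step. The aldehyde was thought to be not especially electrophilic. The forecaster reasoned that its ring is rich in electrons and that conjugation with the carbonyl group must be partly given up on attack. It reasoned that efficient acid assistance should keep the barrier down against those costs.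

For the lengths, the forecaster expected fairly advanced carbon-carbon bonding at the saddle point since it judged the product charge-separated and uphill. The forecaster reasoned that negative charge on O2 should draw the proton substantially toward it, so H8-O8 should be clearly stretched with the proton shared but short of full transfer.

Now we go back to the drawing and read only what it shows. The substrate brings the aldehyde carbon C1 and its oxygen O2. The cyclohexanone proline enamine brings C10, C9, N5 and the acid group with O8 and H8. In kind, the step is an addition of a proline enamine to an aldehyde. Across the arrow, C1-C10 forms, O2-H8 forms and H8-O8 breaks. C1-O2 turns into a single bond, C9-C10 drops to a single bond, and N5-C9 turns into a double bond. The product carries a formal plus charge on N5 and a formal minus charge on O8.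

The energies and geometries were taken from a neural network potential named OrbMol v2. For everything we write from here on, the measure is gas-phase electronic energy, from the partners' complex.

We take the height of the step. The calculation finds a barrier of 11.8 kcal/mol. The blind forecast of 14.0 kcal/mol for the barrier ended up 2.2 kcal/mol too high. The barrier counts from a single conformer and arrangement of the partners, and a lower one may exist.

Next, the new carbon-carbon contact. Here we read a C1-C10 distance of 1.99 Å at the transition state. The guess of 1.95 Å for C1-C10 ended up 0.04 Å too short. In the product we write down a C1-C10 distance of 1.58 Å at the product end.

The oxygen that receives the proton comes next on the board. The optimised saddle point shows an O2-H8 separation of 1.48 Å in the transition state, and the product has O2-H8 at 1.00 Å in the path's last minimum.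

Let us ask how far each bond has changed at the saddle point. Wiberg bond orders stem from GFN2-xTB. Around the aldehyde carbon we note C1-C10 with a bond order of 0.44 in the transition structure and C1-O2 with a bond order of 1.34. On the enamine side we note N5-C9 with a bond order of 1.37 and C9-C10 with a bond order of 1.32. Around the proton we note H8-O8 with a bond order of 0.67 and O2-H8 with a bond order of 0.17.

That leaves the acid's own bond to the proton. In the reactant we have an H8-O8 distance of 0.98 Å at the reactant end, and the saddle point has an H8-O8 length of 1.04 Å at the saddle. The forecast of 1.15 Å for H8-O8 ended up 0.11 Å too long. The potential was fitted to ωB97M-V/def2-TZVPD. The energy of the saddle point was lowered by three tenths of a kcal/mol, to match DFT on similar steps. The electronic energies include no zero-point energy, and a hydrogen moves in this step. Not drawn is a hydrogen bond at all three points, from a hydroxyl hydrogen of the substrate to O2.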